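Two bonds of `O=[C:5]1[CH2:3][CH2:8][N:4]1c1ccccc1Cl` have to break: C3-C5 and C8-N4. Both belong to the four-membered ring of N4, C5, C3 and C8, and they stand opposite each other in it. The other two ring bonds stay in place and change their order. C3-C8 rises to a double bond. N4-C5 rises to a double bond. C3 and C8 are both methylene carbons, and they leave as `C=C`. C5 keeps its oxygen and N4 keeps the chlorophenyl ring, and these two atoms end up in `O=C=Nc1ccccc1Cl`. Each product takes one of the ring's two surviving bonds. The step drawn here, read from left to right, is a [2+2] cycloreversion of a beta-lactam to an alkene and an isocyanate.

The saddle point of this step and the minima on both sides were optimised at B3LYP-D3(BJ)/def2-SVP. Every other level named below is a single point on those geometries. How high does this saddle point lie above the reactant, and how far does that number differ from level to level? How far does the energy of the two separate products differ in the same way? The discussion concerns this one saddle point and the levels named, and it leaves open which level is to be trusted.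

In what comes next, energies are given in electronic energy at B3LYP-D3(BJ)/def2-SVP in the gas phase, unless something else is named, and a barrier is counted from the reactant at its lowest located minimum. Three other levels stand beside the geometry's own, and their shifts come ahead of the barriers. The first keeps the basis set of the geometry's own level. In electronic energy in the gas phase, the change from B3LYP-D3(BJ)/def2-SVP to B3LYP/def2-SVP//B3LYP-D3(BJ)/def2-SVP moves the barrier, counted from the reactant at its lowest located minimum, by 0.2 kcal/mol, which counts as about the same. The second changes the basis set alone. In electronic energy in the gas phase, the change from B3LYP-D3(BJ)/def2-SVP to B3LYP-D3(BJ)/6-31G(d)//B3LYP-D3(BJ)/def2-SVP lowers the barrier, counted from the reactant at its lowest located minimum, by 2.4 kcal/mol. The third changes both parts of the level's name. In electronic energy in the gas phase, the change from B3LYP-D3(BJ)/def2-SVP to ωB97M-V/def2-TZVP//B3LYP-D3(BJ)/def2-SVP raises the barrier, counted from the reactant at its lowest located minimum, by 1.8 kcal/mol.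

Now the height of the saddle point itself, with the geometry's own level in front and the others in the same order. In the calculation, the barrier in electronic energy above the reactant at its lowest located minimum in the gas phase, always with the saddle point and the minima on both sides as optimised at B3LYP-D3(BJ)/def2-SVP, comes to 55.5 kcal/mol at B3LYP-D3(BJ)/def2-SVP, 55.3 kcal/mol at B3LYP/def2-SVP, 53.1 kcal/mol at B3LYP-D3(BJ)/6-31G(d) and 57.3 kcal/mol at ωB97M-V/def2-TZVP.

The other side of the step remains: the ring set against its two products, each relaxed on its own. For this pair the calculation finds a reaction energy of 17.8 kcal/mol in electronic energy between the separate, relaxed molecules of the two sides at B3LYP-D3(BJ)/def2-SVP in the gas phase. Beside it stands a reaction energy of 12.7 kcal/mol in electronic energy between the separate, relaxed molecules of the two sides at B3LYP/def2-SVP//B3LYP-D3(BJ)/def2-SVP in the gas phase. Next comes a reaction energy of 18.9 kcal/mol in electronic energy between the separate, relaxed molecules of the two sides at B3LYP-D3(BJ)/6-31G(d)//B3LYP-D3(BJ)/def2-SVP in the gas phase. The series closes with a reaction energy of 17.0 kcal/mol in electronic energy between the separate, relaxed molecules of the two sides at ωB97M-V/def2-TZVP//B3LYP-D3(BJ)/def2-SVP in the gas phase.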